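In `CC[C:9](C(=O)OC)=[N+:4]=[N-:6].COC(=O)C[C:8]#[CH:2]>>CC[C@@:9]1(C(=O)OC)[N:4]=[N:6][CH:2]=[C:8]1CC(=O)OC`, the diazo carbon C9 carries an ethyl group and a methyl ester group and is bonded to N4, which is bonded to the terminal N6. On the alkyne, C8 carries a methylene group that leads to a second methyl ester group, and C2 is the terminal carbon and bears a hydrogen. In the product C9 is bonded to C8 and N6 to C2, so a five-membered ring holds C9, N4, N6, C2 and C8. C9-C8 and N6-C2 are the two new bonds, C9-N4 drops to a single bond, and the triple bond C8-C2 stands as a double bond in the product.

As drawn, from left to right, this step is a 1,3-dipolar cycloaddition of a diazo compound to an alkyne.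

The saddle point of this step and the minima on both sides were optimised at B3LYP-D3(BJ)/def2-SVP. At the saddle point the reacting atoms form a ring of five atoms, and the carbonyl group on C9 is s-trans. How high is the barrier at that level? How far does the number differ at other levels on these same structures? Unless something else is named, an energy here is an electronic energy at B3LYP-D3(BJ)/def2-SVP in the gas phase and a barrier is counted from the separated molecules.

Every other level here is a single point on those geometries. Take them by name, one functional after another, and within a functional one basis set after another. For the opening level of the series, In electronic energy in the gas phase, the change from B3LYP-D3(BJ)/def2-SVP to B3LYP/6-31G(d)//B3LYP-D3(BJ)/def2-SVP raises the barrier, counted from the separated molecules, by 11.0 kcal/mol. Next in the series, in electronic energy in the gas phase, the change from B3LYP-D3(BJ)/def2-SVP to B3LYP-D3(BJ)/def2-TZVP//B3LYP-D3(BJ)/def2-SVP raises the barrier, counted from the separated molecules, by 5.3 kcal/mol. With a second functional in place, in electronic energy in the gas phase, the change from B3LYP-D3(BJ)/def2-SVP to ωB97M-V/def2-TZVP//B3LYP-D3(BJ)/def2-SVP raises the barrier, counted from the separated molecules, by 5.3 kcal/mol. A third functional brings two levels with different basis sets. Of these two, in electronic energy in the gas phase, the change from B3LYP-D3(BJ)/def2-SVP to ωB97X-D/6-311+G(d,p)//B3LYP-D3(BJ)/def2-SVP raises the barrier, counted from the separated molecules, by 6.3 kcal/mol. For the level that shares its basis set with the geometry's own, in electronic energy in the gas phase, the change from B3LYP-D3(BJ)/def2-SVP to ωB97X-D/def2-SVP//B3LYP-D3(BJ)/def2-SVP raises the barrier, counted from the separated molecules, by 3.9 kcal/mol.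

What, then, are the barriers themselves? In the calculation, with the saddle point and the minima on both sides kept as optimised at B3LYP-D3(BJ)/def2-SVP, the barrier in electronic energy above the separated molecules in the gas phase comes to 9.6 kcal/mol at B3LYP-D3(BJ)/def2-SVP, 20.6 kcal/mol at B3LYP/6-31G(d), 14.9 kcal/mol at B3LYP-D3(BJ)/def2-TZVP, 14.9 kcal/mol at ωB97M-V/def2-TZVP, 15.9 kcal/mol at ωB97X-D/6-311+G(d,p) and 13.5 kcal/mol at ωB97X-D/def2-SVP.

How far does the energy of the whole step differ from level to level? The starting value is a reaction energy of -51.0 kcal/mol between the separate, relaxed molecules of the two sides, in electronic energy at B3LYP-D3(BJ)/def2-SVP in the gas phase. The series of single points opens with a reaction energy of -41.6 kcal/mol between the separate, relaxed molecules of the two sides, in electronic energy at B3LYP/6-31G(d)//B3LYP-D3(BJ)/def2-SVP in the gas phase, and next stands a reaction energy of -42.7 kcal/mol between the separate, relaxed molecules of the two sides, in electronic energy at B3LYP-D3(BJ)/def2-TZVP//B3LYP-D3(BJ)/def2-SVP in the gas phase. The second functional gives a reaction energy of -52.2 kcal/mol between the separate, relaxed molecules of the two sides, in electronic energy at ωB97M-V/def2-TZVP//B3LYP-D3(BJ)/def2-SVP in the gas phase. The third gives a reaction energy of -52.0 kcal/mol between the separate, relaxed molecules of the two sides, in electronic energy at ωB97X-D/6-311+G(d,p)//B3LYP-D3(BJ)/def2-SVP in the gas phase, and then a reaction energy of -56.5 kcal/mol between the separate, relaxed molecules of the two sides, in electronic energy at ωB97X-D/def2-SVP//B3LYP-D3(BJ)/def2-SVP in the gas phase.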